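I start with the bonds in `CN(C)C(=O)[C@@:5]1(C)[CH2:1][N:4](C)[C:3]1=O>>CN(C)C(=O)[C:5](C)=[CH2:1].C[N:4]=[C:3]=O`. C5-C3 has to break, and C1-N4 has to break. That is two bonds gone, and nothing joins atoms that were apart. Now the ring. The four-membered ring of the reactant runs C5, C1, N4, C3 and back to C5. Cutting two opposite sides leaves two fragments. C5 keeps its methyl group and its dimethylamide group and stays tied to C1, the methylene carbon. C5-C1 rises to a double bond. That fragment is `C=C(C)C(=O)N(C)C`. N4 keeps its methyl group and stays tied to C3, the carbonyl carbon. N4-C3 rises to a double bond, and C3 keeps its oxygen. That fragment is `CN=C=O`.

The step drawn here, read from left to right, is a [2+2] cycloreversion of a beta-lactam to an alkene and an isocyanate.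

Between these two sides lies a saddle point. It and the minima on both sides were optimised at B3LYP-D3(BJ)/def2-SVP in the gas phase. Every other level is a single point on those geometries. The transition state is s-cis: the oxygen of the non-reacting carbonyl group on C5 stands on the same side of its bond to C5 as the forming double bond C5-C1. What is open? How high is the barrier at each level? How far does each other level shift it from the geometry's own level, and which way? I fix the terms now. Unless something else is named, an energy here is an electronic energy at B3LYP-D3(BJ)/def2-SVP in the gas phase and a barrier is counted from the reactant at its lowest located minimum.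

I take the shifts ahead of the barriers. I begin with the level that swaps only the basis set. Set against B3LYP-D3(BJ)/def2-SVP, B3LYP-D3(BJ)/def2-TZVP//B3LYP-D3(BJ)/def2-SVP lowers the barrier, counted from the reactant at its lowest located minimum, by 4.7 kcal/mol; both barriers are in electronic energy in the gas phase. Next is the level with another functional on that same basis set. Set against B3LYP-D3(BJ)/def2-SVP, ωB97M-V/def2-TZVP//B3LYP-D3(BJ)/def2-SVP moves the barrier, counted from the reactant at its lowest located minimum, by 0.4 kcal/mol: the two values count as about the same; both barriers are in electronic energy in the gas phase.

Now I go to the barriers themselves, in the same order. Level after level on the same structures (the saddle point and the minima on both sides, from B3LYP-D3(BJ)/def2-SVP), the barrier in electronic energy above the reactant at its lowest located minimum in the gas phase reads 59.1 kcal/mol at B3LYP-D3(BJ)/def2-SVP, 54.4 kcal/mol at B3LYP-D3(BJ)/def2-TZVP and 59.5 kcal/mol at ωB97M-V/def2-TZVP.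

One thing remains: the two ends of the step, with the reactant on one side and the two product molecules on the other. I start again from the geometry's own level, which has a reaction energy of 20.2 kcal/mol at B3LYP-D3(BJ)/def2-SVP in the gas phase, in electronic energy, between the separate, relaxed molecules of the two sides. Then I note a reaction energy of 12.2 kcal/mol at B3LYP-D3(BJ)/def2-TZVP//B3LYP-D3(BJ)/def2-SVP in the gas phase, in electronic energy, between the separate, relaxed molecules of the two sides. Last comes a reaction energy of 19.4 kcal/mol at ωB97M-V/def2-TZVP//B3LYP-D3(BJ)/def2-SVP in the gas phase, in electronic energy, between the separate, relaxed molecules of the two sides.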